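Problem. Take the rearrangement `C/C(N)=[N+:1](/[O-:3])[CH2:4]O>>C/C(N)=[N:1]/[O:3][CH2:4]O`, in which one molecule gives one molecule. How high is the barrier, and what is the reaction energy? On the convention of the answer: energies are given in electronic energy at B3LYP-D3/TZVP in the gas phase, unless something else is named, and a barrier is counted from the reactant as the data set optimised it on its own. The energies are the RGD1 data set's own, at B3LYP-D3/TZVP; the set assigned the saddle point to this reaction with a trained classifier and reports no path followed from it at a DFT level; bond orders and charges are ours, at B3LYP-D3(BJ)/def2-SVP on the data set's geometries. The data set lists this step in the opposite direction: the side told here as the reactant is the one that it lists as the product, and the barrier told here is counted from the data set's own energies of the saddle point and of that side.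

Solution. A sceptic begins with what the drawings alone allow. In the reactant `C/C(N)=[N+:1](/[O-:3])[CH2:4]O`, N1 carries a formal positive charge and has three neighbours: the amidine carbon by a double bond, the oxide oxygen O3 with its formal negative charge, and the methylene carbon C4, which bears a hydroxyl group. In the product `C/C(N)=[N:1]/[O:3][CH2:4]O`, N1 is neutral and has two neighbours, and C4 is bonded to O3. Everything else is drawn alike on both sides: the methyl group, the amino group, the carbon-nitrogen double bond, the hydroxyl group on C4, and the bond between N1 and O3.

Which bonds must change, then? Only two. C4-N1 breaks. C4-O3 forms. The hydroxymethyl group is exchanged between two atoms that are themselves bonded to one another, and the formal charges of the reactant are gone in the product.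

What kind of saddle point does that ask for? N1, O3 and C4 are the only reacting atoms, and N1 and O3 stay bonded, so the three close a ring of three atoms. What must be known next is where C4 stands between its two partners. The calculation gives 1.99 Å for C4-N1 and 2.03 Å for C4-O3 at the transition state.

Distances alone do not tell how much bonding is left or gained. To read the next numbers: the charges are IAO charges and the bond orders are of Wiberg's kind, in the IAO basis, at B3LYP-D3(BJ)/def2-SVP on the data set's geometries. The saddle point shows a bond order of 0.33 for C4-N1 at the transition state and a bond order of 0.30 for C4-O3. How far has each bond come between its values on the two sides? On that question, C4-N1 has made 63% of its change in bond order, and C4-O3 has made 26% of its change in bond order. Comparing the two shares, C4-N1 is further along than C4-O3 at the transition state. For the pair as a whole, on average the two forming and breaking bonds stand at 45% of their change in bond order at the transition state, and by that measure this is a central transition state.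

Where does the charge sit on the three ring atoms in this picture? The calculation finds C4 with a charge of 0.17 e at the transition state, N1 with a charge of -0.16 e and O3 with a charge of -0.60 e.

Now the question that was asked: what does it cost to hold C4 between N1 and O3 in this way? The calculation gives a 58.0 kcal/mol barrier in electronic energy at B3LYP-D3/TZVP in the gas phase (above the reactant as the data set optimised it on its own).

How do the two sides compare in energy, one drawn with separated formal charges and one drawn neutral? The calculation gives a reaction energy in electronic energy at B3LYP-D3/TZVP in the gas phase (between the molecules of the two sides, each as the data set optimised it on its own) that comes to -9.4 kcal/mol.

And what of the way back, from the product over the same saddle point? For that direction the calculation gives a reverse barrier of 67.5 kcal/mol in electronic energy at B3LYP-D3/TZVP in the gas phase (above the product as the data set optimised it on its own).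

The answer: a barrier of 58.0 kcal/mol in electronic energy at B3LYP-D3/TZVP in the gas phase (above the reactant as the data set optimised it on its own); a reaction energy of -9.4 kcal/mol in electronic energy at B3LYP-D3/TZVP in the gas phase (between the molecules of the two sides, each as the data set optimised it on its own).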